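Student: How high is the barrier for moving the ring hydrogen from carbon to the neighbouring nitrogen in this ethynyl triazole, and what does the transition state look like?

Let us begin with what the forecaster could see, and what not. It had the two drawn structures, `C#Cc1[nH]n[n:2][cH:6]1` and `C#CC1=[C+:6][NH:2][N-]N1`, the list of bonds that change, and the method to be used. It had no number from the calculation. The drawings show a five-membered ring with three nitrogen atoms and two carbon atoms. One ring carbon carries the ethynyl group, the other is C6 with its hydrogen H6. C6 is directly joined to N2. In the step, C6-H6 breaks and N2-H6 forms. In the product as drawn, C6 bears a formal positive charge and the nitrogen next to N2 a formal negative one. At the transition state the reacting atoms C6, N2 and H6 form a ring of three atoms.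

From there the forecaster reasoned toward a barrier. It reasoned that H6 would have to bridge two directly bonded atoms across a tight angle. The overlap of the migrating hydrogen with both partners at once was expected to be poor. The forecaster mistakenly thought that the ring would give up its special stabilization on the way to the carbene-like product, which is in fact still aromatic. By the forecaster's reasoning, the barrier should therefore lie above what ordinary proton transfers need. The ethynyl group was expected to shift this only marginally.

Then the geometry. The forecaster assumed that the product would lie above the reactant in energy. It reasoned that the transition state should then look like the product, so a late one was expected. C6-H6 was expected to be stretched at that point, while N2-H6 should already be near its final length. The hydrogen would thus stand closer to nitrogen than to carbon.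

Now to the calculation, geometry before energy. The path starts with C6-H6 measuring 1.09 Å at the reactant end of the path. It ends with N2-H6 measuring 1.02 Å at the product end of the path. Between them the calculation gives 1.19 Å for N2-H6 and 1.38 Å for C6-H6 at the transition state, and this saddle point has a single imaginary frequency of 1729i cm-1. As for the course of the path, the path has a single stage.

To judge how far each bond has come, a convention is needed: bond orders are Wiberg bond orders in the IAO basis and charges are IAO charges, at B3LYP-D3(BJ)/def2-SVP. With it the calculation gives an N2-H6 bond order of 0.48 at the transition state and a C6-H6 bond order of 0.38. In terms of progress, the two forming and breaking bonds have made 57% of their change in bond order on average. The calculation also gives a synchronicity of 0.95 at the transition state. The migrating hydrogen carries a charge of 0.17 e on H6 at the reactant end of the path, and later a charge of 0.32 e on H6 at the transition state.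

For the energies another convention comes in: energies are given in electronic energy at ωB97M-V/def2-TZVP//B3LYP-D3(BJ)/def2-SVP in the gas phase, unless something else is named, and a barrier is counted from the minimum at the reactant end of the path. The calculation gives a barrier of 86.7 kcal/mol in electronic energy above the minimum at the reactant end of the path at ωB97M-V/def2-TZVP//B3LYP-D3(BJ)/def2-SVP in the gas phase. For the step as a whole it gives a reaction energy of 39.3 kcal/mol in electronic energy between the minima at the two ends of the path at ωB97M-V/def2-TZVP//B3LYP-D3(BJ)/def2-SVP in the gas phase.

That leaves the guesses, one at a time. On the height of the climb, the blind forecast of 50.0 kcal/mol for the barrier in electronic energy above the minimum at the reactant end of the path at ωB97M-V/def2-TZVP//B3LYP-D3(BJ)/def2-SVP in the gas phase came out 36.7 kcal/mol too low. On the bond to nitrogen, the blind forecast of 1.27 Å for N2-H6 at the transition state came out 0.08 Å too long, which counts as a hit. On the bond to carbon, the forecast of 1.40 Å for C6-H6 came out 0.02 Å too long, which counts as a hit. On the place of the saddle point along the path, the blind forecast that the transition state would be late does not hold: this is a central transition state.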